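`CO[C:1]([O:6][CH2:3][C:7](c1ccc(F)cc1)=[CH2:2])=[S:5]`

The bonds in question, S5-C2 to be made and O6-C3 to be broken, belong to the reaction `CO[C:1]([O:6][CH2:3][C:7](c1ccc(F)cc1)=[CH2:2])=[S:5]>>CO[C:1](=[O:6])[S:5][CH2:2][C:7](c1ccc(F)cc1)=[CH2:3]`. The step drawn here, read from left to right, is a concerted [3,3] rearrangement of an O-allylic thiono compound to the S-allylic thiolo compound. In the reactant, C1 carries a methoxy group, a double bond to S5 and a single bond to O6. S5 has no other neighbour, while O6 links C1 to the methylene carbon C3. C3 is joined to C7, which bears no hydrogen: its three neighbours are C3, the terminal methylene carbon C2, to which it is double-bonded, and a phenyl ring with a fluorine atom para to C7. The reacting atoms make up an open chain of six, S5, C1, O6, C3, C7 and C2, and its two ends, S5 and C2, are unbonded to each other in the reactant. At the saddle point these atoms form a ring of six atoms, a chair. On the way to the product, C1-O6 rises to a double bond and S5-C1 drops to a single bond, which leaves C1 as a carbonyl carbon bonded to sulfur. C7-C2 drops to a single bond and C3-C7 rises to a double bond, which makes C3 the new terminal methylene carbon and places C2 as a methylene carbon between S5 and C7. Electronic energies in the gas phase, barriers from the reactant at its lowest located minimum; both levels on geometries from B3LYP-D3(BJ)/def2-SVP. This step's barrier reads 32.2 kcal/mol at M06-2X/def2-TZVP and 31.3 kcal/mol at ωB97M-V/def2-TZVP, a move by -0.9 kcal/mol. Its class, 201 steps computed alike, has a median of -1.1 kcal/mol for that change, with eight of ten from -1.5 kcal/mol to -0.6 kcal/mol: this step lies inside that span. For a next step computed alike expect the barrier at ωB97M-V/def2-TZVP within 0.5 kcal/mol of its barrier at M06-2X/def2-TZVP plus the class's median: eight of ten or more of the counted steps lay inside. Left as it stands, this step's 32.2 kcal/mol at M06-2X/def2-TZVP lies 0.9 kcal/mol from its barrier at ωB97M-V/def2-TZVP; once the median is added the distance is 0.2 kcal/mol (the sum: 31.1 kcal/mol): within the allowance. This step belongs to the 201 steps counted.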